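Notes to self on one step, drawn as `C/[C:4](C1CCCC1)=[S+:7]\[O-:2].CC(=O)[C:8]#[CH:9]>>CC(=O)[C:8]1=[CH:9][O:2][S:7][C@:4]1(C)C1CCCC1`.

On seeing these structures the forecaster thought of a three-atom unit running from C4 through S7 to O2, with the alkyne supplying the other two atoms. As drawn, from left to right, this step is a 1,3-dipolar cycloaddition of a sulfine (a thiocarbonyl oxide) to an alkyne. Partner A is `C/[C:4](=[S+:7]\[O-:2])C1CCCC1`, which bears O2, C4 and S7, and partner B is `[CH:9]#[C:8]C(C)=O`, which bears C8 and C9.

First, what the drawing gives for free. In partner A, S7 is bonded to both C4 and O2, and C4 carries a methyl and a cyclopentyl group. In partner B, C8 carries the acetyl group and C9 carries a hydrogen. Two bonds form, C4-C8 and O2-C9, and a five-membered ring of C4, S7, O2, C9 and C8 closes. C8 and C9 are joined by a triple bond in partner B and by a double bond in the product, C4-S7 goes from a double bond to a single bond, and C4 ends up as a quaternary centre.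

Now the forecaster's line of thought. The forecaster reasoned that O2 should be the nucleophilic end of partner A and that C9 should be the electrophilic end of partner B. The forecaster concluded that O2-C9 should lead. The forecaster judged the contact of C4 with C8 to be less favourable on electronic grounds and harder to reach past the substituents, so it expected C4-C8 to lag. The forecaster pictured a clearly asynchronous but concerted saddle point, with the oxygen-carbon distance considerably shorter than the carbon-carbon distance.

For the barrier the forecaster argued from two sides. A sulfine should be a moderate dipole of weak intrinsic reactivity, while the ynone should be a strongly activated partner with a low-lying acceptor orbital. That orbital should lower the cost of the polarized approach. Against this, the quaternary centre at C4 should add to the cost. The forecaster judged that a gas-phase barrier above the separated molecules could be read from that balance. The forecaster pictured the leading bond at an intermediate stage and the lagging bond loosely engaged, and it concluded that the transition state would be central.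

Now the calculation, geometry first. How long is the contact at the quaternary carbon? The optimised structure has C4-C8 at 2.71 Å at the transition state. The forecast of 2.32 Å for C4-C8 was 0.39 Å too short. Then the oxygen-carbon contact, where the saddle point has O2-C9 at 1.75 Å. The forecast of 2.02 Å for O2-C9 was 0.27 Å too long. For scale, the finished ring has C4-C8 at 1.53 Å at the product end of the path and O2-C9 at 1.33 Å.

On to the bonding itself: bond orders are Wiberg bond orders in the IAO basis and charges are IAO charges, at B3LYP-D3(BJ)/def2-SVP. The bond order of C4-C8 at the transition state, 0.15, is smaller than that of O2-C9, 0.53. Measured against the whole path, C4-C8 has made 15% of its change in bond order at the transition state, and O2-C9 has made 45% of its change in bond order. The two forming bonds have made 30% of their change in bond order on average. The blind forecast that the transition state would be central does not hold: the saddle point is early.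

Three bonds already present in the partners stay in place through the step, and the saddle point has a C4-S7 bond order of 1.40 at the transition state, a C8-C9 bond order of 2.30 and an S7-O2 bond order of 1.04.

Charge moves between the molecules as well: partner A has given up 0.21 e of charge at the transition state, and partner B has taken up 0.21 e of charge at the transition state. Atom by atom, the path has -0.81 e on O2 at the reactant end of the path and -0.61 e on O2 at the transition state. At the other end of that new bond stand -0.13 e on C9 at the reactant end of the path and -0.07 e on C9 at the transition state.

Energies now. Energies are given in electronic energy with zero-point energy at ωB97M-V/def2-TZVP//B3LYP-D3(BJ)/def2-SVP in the gas phase, unless something else is named, and a barrier is counted from the separated molecules. The cost of reaching the saddle point can be split over the two molecules. The electronic distortion energy of partner A at B3LYP-D3(BJ)/def2-SVP in the gas phase, 10.7 kcal/mol, and that of partner B, 11.4 kcal/mol, are about the same. That leaves the term between the distorted partners. The 10.7 kcal/mol of electronic energy to distort partner A, the 11.4 kcal/mol of electronic energy to distort partner B and the electronic interaction energy of -18.4 kcal/mol between them add up to the barrier of 3.7 kcal/mol in electronic energy above the separated molecules at B3LYP-D3(BJ)/def2-SVP in the gas phase.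

Worth keeping for the medium: going from the gas phase to the SMD (solvation model based on density) continuum model of toluene at B3LYP-D3(BJ)/def2-SVP, in electronic energy, raises the barrier, counted from the separated molecules, by 2.4 kcal/mol. With the other solvent, going from the gas phase to the SMD (solvation model based on density) continuum model of acetonitrile at B3LYP-D3(BJ)/def2-SVP, in electronic energy, raises the barrier, counted from the separated molecules, by 3.5 kcal/mol.

The step as a whole comes with a reaction energy of -53.3 kcal/mol in electronic energy with zero-point energy between the separate, relaxed molecules of the two sides at ωB97M-V/def2-TZVP//B3LYP-D3(BJ)/def2-SVP in the gas phase.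

Last, the barrier across the methods. On the geometries optimised at B3LYP-D3(BJ)/def2-SVP, the saddle point's and those of the minima on both sides, the barrier in electronic energy with zero-point energy above the separated molecules in the gas phase comes to 5.1 kcal/mol at B3LYP-D3(BJ)/def2-SVP, 11.7 kcal/mol at M06-2X/6-311+G(d,p), 8.9 kcal/mol at M06-2X/6-31G(d), 10.3 kcal/mol at ωB97X-D/def2-SVP and 17.6 kcal/mol at ωB97M-V/def2-TZVP. The blind forecast of 19.0 kcal/mol for the barrier in electronic energy with zero-point energy above the separated molecules at ωB97M-V/def2-TZVP//B3LYP-D3(BJ)/def2-SVP in the gas phase was 1.4 kcal/mol too high, which counts as a hit.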